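`N#CC[C:3]#[N+:9][S-:6].C[C:5](C)=[CH:1]OC(F)(F)F>>C[C:5]1(C)[S:6][N:9]=[C:3](CC#N)[C@H:1]1OC(F)(F)F`

`C[C:3]#[N+:9][S-:6].C[C:5](C)=[CH:1]OC(F)(F)F>>C[C:3]1=[N:9][S:6][C:5](C)(C)[C@@H:1]1OC(F)(F)F`

The two reactions drawn here belong to one class: read from left to right, each is a 1,3-dipolar cycloaddition of a nitrile sulfide to an alkene.

The single change between the two structures lies on C3, the carbon of the nitrile sulfide: the cyanomethyl member carries a cyanomethyl group there, a methylene bearing a cyano group, and the methyl member carries a methyl group. C3 gains a bond in the reaction, so the changed group sits directly on a reacting atom. The cyano group itself stands one carbon further off, and no bond of it changes as drawn.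

In each member the nitrile sulfide is a chain of three atoms, C3, N9 and S6, with a positive formal charge on N9 and a negative one on S6. The alkene is the same in both members. C5 carries two methyl groups, and C1 carries one hydrogen and a trifluoromethoxy group, attached through its oxygen.

Two bonds form, the same two in both members: C3-C1 joins the nitrile sulfide carbon to the alkene carbon bearing oxygen, and S6-C5 joins the sulfur to the alkene carbon bearing the two methyl groups. No bond is drawn as breaking. C1-C5 drops to a single bond, and C3-N9, drawn triple in the nitrile sulfide, is drawn double in the product.

Each product is a neutral five-membered ring of C1, C3, N9, S6 and C5, with sulfur and nitrogen bonded to each other. C3 keeps the group that defines its member.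

At 1.0 kcal/mol or less a gap counts as too close to call; one set of geometries, from B3LYP-D3(BJ)/def2-SVP, serves both levels; every barrier below is an electronic energy in the gas phase; a barrier means, for both members, the height above the separated molecules.

The cyanomethyl member comes to a barrier of 3.8 kcal/mol at B3LYP-D3(BJ)/def2-SVP, the methyl member to one of 7.7 kcal/mol, a gap of 3.9 kcal/mol with the cyanomethyl member as the lower.

At ωB97M-V/def2-TZVP one finds a barrier of 8.9 kcal/mol for the cyanomethyl member and of 12.7 kcal/mol for the methyl member, a gap of 3.8 kcal/mol with the cyanomethyl member as the lower.

With the change of level the cyanomethyl member's barrier moves by +5.1 kcal/mol and the methyl member's by +5.0 kcal/mol; the gap, the methyl member's barrier less the cyanomethyl member's, goes from +3.9 kcal/mol to +3.8 kcal/mol: a move of 0.1 kcal/mol.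

Across 522 counted pairs of 364 reactions in this class, a barrier's move has a median size of 5.1 kcal/mol, a gap's move one of 0.4 kcal/mol, and eight of ten gaps move by no more than 0.8 kcal/mol; counted over the 284 pairs whose gap is called at B3LYP-D3(BJ)/def2-SVP: the same order at ωB97M-V/def2-TZVP in 243, the other order in none, too close to call in 41; this pair is among those counted.

As for a further pair of this class, carry the gap over from B3LYP-D3(BJ)/def2-SVP to ωB97M-V/def2-TZVP unchanged and allow 0.8 kcal/mol, which covers eight cases of ten; a barrier by itself moves by 5.1 kcal/mol in the median, at least twice as far as a gap (0.4 kcal/mol); these numbers leave aside how near either level comes to the truth.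

The gap of this pair moves by 0.1 kcal/mol, which lies within the 0.8 kcal/mol of eight in ten; the pair's order holds: the cyanomethyl member has the lower barrier at B3LYP-D3(BJ)/def2-SVP and at ωB97M-V/def2-TZVP.

How often such an estimate holds was counted on some computed cases of the class; for further cases it may hold less often.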